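`CC(=O)OC[C:2](/[CH:3]=[CH:8]\[CH:9]=[CH:4]\C)=[C:1]=O`

A: One bond has to form, C1-C4, and none has to break outright: `CC(=O)OC[C:2](/[CH:3]=[CH:8]\[CH:9]=[CH:4]\C)=[C:1]=O>>CC(=O)OC[C:2]1=[CH:3][CH:8]=[CH:9][C@@H:4](C)[C:1]1=O`.
B: What kind of step is that?
A: The step drawn here, read from left to right, is a six-electron ring closure of a dienylketene to a cyclohexa-2,4-dienone.
B: And the other bonds along the chain?
A: C1-C2, C3-C8 and C9-C4 each drop to a single bond. C2-C3 and C8-C9 each rise to a double bond.
B: What sits on the reacting atoms?
A: C1 carries the oxygen of the ketene. C4 carries a methyl group and a hydrogen. C2, next to C1, carries a methylene group with the acetate ester on it. The drawn product holds a six-membered carbon ring.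
B: How long is the forming bond at the transition state?
A: The optimised structure has a C1-C4 distance of 2.23 Å at the transition state, and the step ends with a C1-C4 distance of 1.54 Å at the product end of the path. For what comes next, charges are IAO charges and bond orders are Wiberg bond orders in the IAO basis, at B3LYP-D3(BJ)/def2-SVP.
B: How far has the new bond come there?
A: The calculation has C1-C4 with a bond order of 0.26 at the transition state, and C1-C4 has made 25% of its change in bond order.
B: And the chain?
A: The same structure has C2-C3 with a bond order of 1.23 and C8-C9 with a bond order of 1.25. Alongside them stand C1-C2 with a bond order of 1.43, C3-C8 with a bond order of 1.59 and C9-C4 with a bond order of 1.58.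
B: Where does that put the saddle point on the path?
A: This is an early transition state, and the path has a single stage.
B: Which way do the charges at C1 and C4 go on the way there?
A: The calculation has C1 with a charge of 0.44 e at the reactant end of the path and C1 with a charge of 0.38 e at the transition state. At the other end of the forming bond stand C4 with a charge of -0.12 e at the reactant end of the path and C4 with a charge of -0.15 e at the transition state.
B: How high is the barrier?
A: Barriers are counted from the minimum at the reactant end of the path; unless something else is named they are given in electronic energy, in the gas phase, at ωB97M-V/def2-TZVP//B3LYP-D3(BJ)/def2-SVP. The barrier in electronic energy above the minimum at the reactant end of the path in the gas phase, always with the saddle point and the minima on both sides as optimised at B3LYP-D3(BJ)/def2-SVP, comes to 4.6 kcal/mol at B3LYP-D3(BJ)/def2-SVP, 5.7 kcal/mol at B3LYP/6-31G(d), 4.4 kcal/mol at B3LYP-D3(BJ)/6-31G(d), 5.8 kcal/mol at B3LYP-D3(BJ)/def2-TZVP and 8.2 kcal/mol at ωB97M-V/def2-TZVP.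
B: Does a polar continuum around the molecule move it?
A: Going from the gas phase to the SMD (solvation model based on density) continuum model of acetonitrile at B3LYP-D3(BJ)/def2-SVP, in electronic energy, moves the barrier, counted from the reactant at its lowest located minimum, by 0.9 kcal/mol, which counts as about the same.
B: Where does the step end?
A: It comes out with a -30.0 kcal/mol reaction energy in electronic energy between the minima at the two ends of the path at ωB97M-V/def2-TZVP//B3LYP-D3(BJ)/def2-SVP in the gas phase.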